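Exam question: follow the step `F/[CH:5]=[CH:6]/CCC/[CH:3]=[CH:7]/[C:2](Cl)=[CH2:9]>>F[C@@H:5]1[CH2:9][C:2](Cl)=[CH:7][C@H:3]2CCC[C@H:6]21` from the reactant end to the product end, and state how high its barrier is.

As drawn, C5 bears a fluorine and a double bond to C6. C6 carries a chain of three methylene groups that ends on C3. C3 is double-bonded to C7, C7 is joined to C2, and C2 bears the chlorine and a double bond to the methylene end C9. Two bonds form: C9-C5 and C3-C6. In the same step C2-C7 rises to a double bond, while C9-C2, C7-C3 and C5-C6 each drop to a single bond. The product as drawn holds a six-membered ring fused to a five-membered ring.

As drawn, from left to right, this step is an intramolecular Diels-Alder reaction.

The forecaster reasoned that the fluorine would only weakly perturb its alkene and that the chlorine would hardly change the C9 and C3 ends. The forecaster concluded that the barrier would be that of a thermal reaction with no electronic bias. The forecaster reasoned that the short tether would pull C6 towards C3 before C5 could reach C9, so C3-C6 should change before C9-C5. The forecaster reasoned that the step would be moderately exothermic and that the forming bonds would still be long, so the transition state should be central. The path should run as one stage, with no intermediate or shoulder.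

For the energies, here the level is B3LYP-D3(BJ)/def2-SVP in the gas phase, energies are told in electronic energy and a barrier is measured from the minimum at the reactant end of the path, save where something else is named. For the bonds, charges are IAO charges and bond orders are Wiberg bond orders in the IAO basis.

The atoms to watch are C9, C5, C3 and C6: the point at 1% of the stretch of the path in which the bonds change has an electronic energy at B3LYP-D3(BJ)/def2-SVP in the gas phase of 11.1 kcal/mol above the minimum at the reactant end of the path, with 2.63 Å for C9-C5 (bond order 0.06), 2.67 Å for C3-C6 (0.05).

Where does the transition state lie? The transition state is reached at 43% of the stretch of the path in which the bonds change. On its position in terms of bond order, the blind forecast that the transition state would be central does not hold: at the transition state the two forming bonds stand, on average, at 36% of their change in bond order; under 40% counts as early and over 60% as late, so it is early; the per cent of the stretch measures something else, the place on the way. At the saddle point the ring fusion is cis.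

How high is the barrier? The calculation gives a 27.4 kcal/mol barrier above the minimum at the reactant end of the path, in electronic energy at ωB97M-V/def2-TZVP//B3LYP-D3(BJ)/def2-SVP in the gas phase. The path itself shows a 22.5 kcal/mol barrier above the minimum at the reactant end of the path, in electronic energy at B3LYP-D3(BJ)/def2-SVP in the gas phase. The blind forecast of 27.0 kcal/mol for the barrier in electronic energy above the minimum at the reactant end of the path at B3LYP-D3(BJ)/def2-SVP in the gas phase came out 4.5 kcal/mol too high.

In which sequence do the two forming bonds change? The blind forecast that C3-C6 would change before C9-C5 along the path has the numbers leaning against it: they put C9-C5 ahead, though not by enough on every measure for a firm call. The forecast that the path would run in one stage holds: along the path the bonds change in one stage.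

Then, for C9-C5 and C3-C6, the point at 73% of the stretch of the path in which the bonds change has an electronic energy at B3LYP-D3(BJ)/def2-SVP in the gas phase of 4.6 kcal/mol above the minimum at the reactant end of the path, with 1.82 Å for C9-C5 (bond order 0.82), 2.04 Å for C3-C6 (0.74).

The path goes on beyond the point at 73% of that stretch: the energy there is still 44.9 kcal/mol above the minimum at the product end of the path. The step has a reaction energy that comes to -40.3 kcal/mol between the minima at the two ends of the path, in electronic energy at B3LYP-D3(BJ)/def2-SVP in the gas phase.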